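`O=c1o[cH:8][cH:9][cH:3][c:2]1C(F)(F)F.C1CC1[C:6]#[CH:4]>>O=C1O[C@@H:8]2[CH:9]=[CH:3][C@@:2]1(C(F)(F)F)[C:6](C1CC1)=[CH:4]2`

`O=c1o[cH:8][cH:9][cH:3][c:2]1C(F)(F)F.[CH:6]#[CH:4]>>O=C1O[C@H:8]2[CH:9]=[CH:3][C@:2]1(C(F)(F)F)[CH:6]=[CH:4]2`

The two reactions shown share their class: either one, taken from left to right as drawn, is a Diels-Alder reaction of a 2-pyrone with an alkyne.

The cyclopropyl member and the hydrogen member have the same pyrone on the left-hand side, a six-membered lactone ring. Its trifluoromethyl group stands on C2, which is bonded to the carbonyl carbon; C8 is the ring carbon bonded to the ring oxygen, and C3 and C9 link C2 to C8. Beside the pyrone stands a terminal alkyne with the triple bond C6-C4. The right-hand side of each reaction is one bicyclic molecule. It has two bonds that the left-hand side lacks: C2-C6 and C8-C4 form, and no bond is lost. In the same change, C2-C3 and C9-C8 drop to single bonds, C3-C9 rises to a double bond, and the triple bond C6-C4 becomes a double bond. The six carbons now form one ring. The carbonyl carbon and the ring oxygen make a two-atom bridge between C2 and C8. The one group that differs is the substituent on C6: cyclopropyl in the cyclopropyl member, hydrogen in the hydrogen member. It therefore sits directly on an atom whose bonds change. On the left-hand side that atom is an alkyne carbon; on the right-hand side it is a carbon of the double bond C6-C4, bonded to C2.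

The four numbers rest on the structures optimised at B3LYP-D3(BJ)/def2-SVP; what is compared throughout is the electronic reaction energy in the gas phase; which member has the lower, that is the more negative, reaction energy is said only for differences above 1.0 kcal/mol; for both members the reaction energy is taken between the separate, relaxed molecules of the two sides, right-hand side less left-hand side. The cyclopropyl member's reaction energy at M06-2X/def2-TZVP amounts to -34.6 kcal/mol, the hydrogen member's to -36.8 kcal/mol, so that the hydrogen member lies 2.2 kcal/mol lower. At ωB97M-V/def2-TZVP the reaction energy of the cyclopropyl member is -39.4 kcal/mol and that of the hydrogen member -40.6 kcal/mol: a difference of 1.2 kcal/mol, and the hydrogen member lies lower. The difference, the hydrogen member's reaction energy less the cyclopropyl member's, is what a formal exchange would cost or give: the hydrogen member's reaction forwards together with the cyclopropyl member's backwards. Putting ωB97M-V/def2-TZVP in place of M06-2X/def2-TZVP shifts the cyclopropyl member's reaction energy by -4.8 kcal/mol and the hydrogen member's by -3.8 kcal/mol; the difference reads -2.2 kcal/mol at M06-2X/def2-TZVP and -1.2 kcal/mol at ωB97M-V/def2-TZVP and so changes by 1.0 kcal/mol. From 315 reactions of this class 533 pairs were formed and counted: the median shift of a reaction energy is 4.8 kcal/mol in size, the median change of a difference 0.5 kcal/mol; eight in ten differences change by 0.8 kcal/mol or less; of 421 pairs with a lower member at M06-2X/def2-TZVP, that member is still the lower at ωB97M-V/def2-TZVP in 389, the other one in none, and the call is too close in 32; that count includes this pair. Given a further pair from this class, carry the difference at M06-2X/def2-TZVP over unchanged; eight times out of ten the difference at ωB97M-V/def2-TZVP lies within 0.8 kcal/mol of that; of the 421 ranked pairs the ranking survives in 389; the 0.5 kcal/mol of a difference compares with 4.8 kcal/mol for a reaction energy on its own: at least double; the 0.8 kcal/mol reflects how the differences scatter, not how accurate either level is. For this pair the rule is off by 1.0 kcal/mol, a miss outside the 0.8 kcal/mol that covers eight pairs in ten; at M06-2X/def2-TZVP as at ωB97M-V/def2-TZVP, the lower reaction energy belongs to the hydrogen member.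

How often such an estimate holds was counted on some computed cases of the class; for further cases it may hold less often.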